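`F/[CH:2]=[CH:1]/[CH:8]=[CH2:4].O=C/[CH:7]=[CH:9]/Cl`

Six carbon atoms form the ring in which the bonds change at the saddle point: C4, C8, C1 and C2 come from the fluorinated diene `C=C/C=C/F`, C7 and C9 from the chlorinated enal `O=C/C=C/Cl`. With its labels the whole step reads `F/[CH:2]=[CH:1]/[CH:8]=[CH2:4].O=C/[CH:7]=[CH:9]/Cl>>O=C[C@@H:7]1[CH2:4][CH:8]=[CH:1][C@@H:2](F)[C@H:9]1Cl`. The diene carries fluorine on C2 and ends in a plain methylene group at C4. In the enal, C7 bears the aldehyde group and C9 bears chlorine.

The bond changes can be read straight from the drawings. C4-C7 forms and C2-C9 forms, and these two new bonds close the six-membered carbocycle of the product `O=C[C@@H:7]1[CH2:4][CH:8]=[CH:1][C@@H:2](F)[C@H:9]1Cl`. C4-C8, C1-C2 and C7-C9 each drop to a single bond, while C8-C1 rises to a double bond. The methylene end of the diene is joined to the carbon next to the aldehyde, and the two carbons that carry halogens end up as neighbours. The diene reacts in its s-cis form, and the transition state is the exo one.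

The saddle point and the minima on both sides were optimised at B3LYP-D3(BJ)/def2-SVP; each other level was applied as a single point on those structures. A synthetic chemist who picks up such a result has plain questions. How high is the barrier at the geometry's own level? What does each of the other two levels give for the same step? By how much does each of them differ from the starting value?

A word on conventions comes before any energy: what follows is electronic energy at B3LYP-D3(BJ)/def2-SVP in the gas phase wherever nothing else is named, with each barrier counted from the separated molecules.

For the barriers, with the saddle point and the minima on both sides kept as optimised at B3LYP-D3(BJ)/def2-SVP, the barrier in electronic energy above the separated molecules in the gas phase comes to 11.9 kcal/mol at B3LYP-D3(BJ)/def2-SVP, 18.5 kcal/mol at ωB97M-V/def2-TZVP and 16.2 kcal/mol at ωB97X-D/def2-SVP.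

The energy of the whole reaction is the next matter. At the geometry's own level the calculation yields a reaction energy in electronic energy between the separate, relaxed molecules of the two sides at B3LYP-D3(BJ)/def2-SVP in the gas phase that comes to -43.5 kcal/mol. The second level in the series returns a reaction energy in electronic energy between the separate, relaxed molecules of the two sides at ωB97M-V/def2-TZVP//B3LYP-D3(BJ)/def2-SVP in the gas phase that comes to -45.8 kcal/mol. From the third comes a reaction energy in electronic energy between the separate, relaxed molecules of the two sides at ωB97X-D/def2-SVP//B3LYP-D3(BJ)/def2-SVP in the gas phase that comes to -50.7 kcal/mol.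

That leaves the shifts in the barrier against the geometry's own level, taken in the same order. For the second level, going from B3LYP-D3(BJ)/def2-SVP to ωB97M-V/def2-TZVP//B3LYP-D3(BJ)/def2-SVP, in electronic energy in the gas phase, raises the barrier, counted from the separated molecules, by 6.7 kcal/mol. For the third, going from B3LYP-D3(BJ)/def2-SVP to ωB97X-D/def2-SVP//B3LYP-D3(BJ)/def2-SVP, in electronic energy in the gas phase, raises the barrier, counted from the separated molecules, by 4.3 kcal/mol.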